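`C[C:3]1=[C:2](C(F)(F)F)[C:8](=[O:1])[C:10](=[O:6])[O:4]1`

What barrier does the following step have, and what margin goes with that figure on a further step of its class? A methyl group sits on C3 and a trifluoromethyl group on C2, and C3 and C2 are joined by a double bond in the reaction as drawn: `C[C:3]1=[C:2](C(F)(F)F)[C:8](=[O:1])[C:10](=[O:6])[O:4]1>>C[C:3]([C:2](C(F)(F)F)=[C:8]=[O:1])=[O:4].[C-:10]#[O+:6]`. The step drawn here, read from left to right, is a loss of carbon monoxide from a furan-2,3-dione to an alpha-oxoketene. The reactant is a five-membered ring of C3, C2, C8, C10 and O4, in which the two carbonyl carbons C8 and C10 stand side by side, C8 bearing O1 and C10 bearing O6. C10 is also bonded to the ring oxygen O4, and O4 to C3, the carbon with the methyl group. Two bonds break, O4-C10 and C10-C8, and these are the two ring bonds at C10, so C10 leaves the ring with O6 alone as carbon monoxide, and C10-O6 rises to a triple bond. The other product is an open chain. O4-C3 rises to a double bond: C3 is now a ketone carbon bearing the methyl group. C2-C3 drops to a single bond and C8-C2 rises to a double bond: C2, C8 and O1 now make up the ketene unit, with the trifluoromethyl group on C2. In this class one molecule passes through the saddle point; level, geometries and harmonic frequencies: B3LYP-D3(BJ)/def2-SVP, gas phase; both barriers count from the reactant at its lowest located minimum. The zero-point energy is the vibrational energy left at absolute zero; the saddle point's share less the starting point's is added to the electronic barrier. For this step the calculation gives 28.3 kcal/mol in electronic energy and 25.6 kcal/mol with zero-point energy: its correction is -2.7 kcal/mol. 337 steps counted for the class: a median correction of -2.8 kcal/mol, four in five between -3.0 kcal/mol and -2.6 kcal/mol; this step's correction lies inside that range. With 2.8 kcal/mol taken off, the electronic barrier met the barrier with zero-point energy within 0.2 kcal/mol in at least four of five counted steps; the same serves for a further step of the class. Checked on this step itself: 25.5 kcal/mol from the rule, 25.6 kcal/mol from the calculation, a distance of 0.1 kcal/mol, inside the margin.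

How often such an estimate holds was counted on some computed cases of the class; for further cases it may hold less often.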